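Look at the drawings with me, and start with what sits on the reacting atoms. Here is the oxazol-2-yl reaction as drawn: `C/[N+:8]([CH2-:6])=[CH:3]\C.c1coc(C[C:9]#[CH:2])n1>>C[N:8]1[CH2:6][CH:2]=[C:9](Cc2ncco2)[C@@H:3]1C`. You have two molecules. In `[CH2-:6]/[N+:8](C)=[CH:3]/C`, N8 carries a methyl group and a formal plus, C3 carries a methyl group, and C6 is a bare methylene end with a formal minus. In `[CH:2]#[C:9]Cc1ncco1`, a terminal alkyne, C2 carries its hydrogen and C9 carries a methylene, and that methylene carries the oxazol-2-yl group. The partner in the other reaction is `C#CCCOC`, where that same methylene carries a methoxymethyl group.

What has been changed, then? One group, and it stands one atom removed from C9, on no atom that gains a bond. Which bonds must change? C3-C9 and C6-C2 form, a five-membered ring closes, C2-C9 drops from a triple to a double bond, and C3-N8 drops to a single bond.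

What would you expect from the structures alone? The forecaster reasoned that the barrier should depend on how well the alkyne accepts electron density. The forecaster thought the ether oxygen too remote to withdraw much. It pictured that alkyne as behaving like a plain alkyl alkyne. The forecaster argued that the oxazole carbon flanked by oxygen and nitrogen should draw on the alkyne through the methylene. The forecaster concluded that the oxazol-2-yl member would have the lower barrier, and that the saturated linker would damp the gap.

Now the barriers. Unless something else is named, barriers are counted from the separated molecules and given in electronic energy, in the gas phase, at ωB97M-V/def2-TZVP//B3LYP-D3(BJ)/def2-SVP. The blind forecast that the oxazol-2-yl member would have the lower barrier holds: the barrier in electronic energy above the separated molecules at ωB97M-V/def2-TZVP//B3LYP-D3(BJ)/def2-SVP in the gas phase for the methoxymethyl member, -1.4 kcal/mol, is higher than that for the oxazol-2-yl member, -3.9 kcal/mol. And how far apart are the two? The barrier in electronic energy above the separated molecules at ωB97M-V/def2-TZVP//B3LYP-D3(BJ)/def2-SVP in the gas phase of the oxazol-2-yl member lies 2.5 kcal/mol below that of the methoxymethyl member. The blind forecast of 1.2 kcal/mol for the gap by which the oxazol-2-yl member would lie below the other, both barriers taken in electronic energy above the separated molecules at ωB97M-V/def2-TZVP//B3LYP-D3(BJ)/def2-SVP in the gas phase, came out 1.3 kcal/mol too small, which counts as a hit.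

Now turn to the transition states, and judge them for yourself. The bond orders are of Wiberg's kind, in the IAO basis and the charges are IAO charges, at B3LYP-D3(BJ)/def2-SVP. The group hangs from the methylene on C9, so you ask about C3-C9 and then C6-C2. C6-C2 and C3-C9 are about equally far along at the transition state of the oxazol-2-yl member, and at the transition state of the methoxymethyl member, C6-C2 and C3-C9 are about equally far along. Where on the path do these saddle points stand? The transition state is early in both members. Across the pair, the two members are about the same in the share of its change in bond order that C3-C9 has made, the share of its change in bond order that C6-C2 has made, the charge on C3, the charge on C6 and the charge on C9, all at the transition state.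

That leaves C2, the alkyne end that meets C6. The oxazol-2-yl member has a charge of -0.24 e on C2 at the transition state of the oxazol-2-yl member, and the methoxymethyl member has a charge of -0.26 e on C2 at the transition state of the methoxymethyl member.

Where does the step end? The reaction energy in electronic energy between the separate, relaxed molecules of the two sides at ωB97M-V/def2-TZVP//B3LYP-D3(BJ)/def2-SVP in the gas phase for the oxazol-2-yl member, -93.6 kcal/mol, is lower than that for the methoxymethyl member, -91.6 kcal/mol.

And what do you see with the energies from the geometry calculations themselves? The barrier in electronic energy above the separated molecules at B3LYP-D3(BJ)/def2-SVP in the gas phase for the oxazol-2-yl member, -7.0 kcal/mol, is lower than that for the methoxymethyl member, -3.5 kcal/mol.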